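In `COc1ccccc1[C@@:4]1(C)[CH2:3][C:5](=O)[N:6]1C>>COc1ccccc1[C:4](C)=[CH2:3].C[N:6]=[C:5]=O`, N6 carries a methyl group, C4 carries a methyl group and an ortho-methoxyphenyl group, and C5 carries the carbonyl oxygen. The step drawn here, read from left to right, is a [2+2] cycloreversion of a beta-lactam to an alkene and an isocyanate.

The reactant contains one four-membered ring, made up of three carbons and one nitrogen. C3 is a methylene group standing between C4 and the carbonyl carbon C5, and it is the one ring atom that bears hydrogen. C4 is a quaternary carbon and a stereocentre, bonded to C3, N6, the methyl carbon and a carbon of the aromatic ring, and the methoxy group stands ortho to that aromatic carbon. N6 is the amide nitrogen, bonded to C5, C4 and its methyl group, and it bears no hydrogen.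

Two ring bonds break, and they share no atom: C3-C5 links the methylene carbon to the carbonyl carbon, and C4-N6 links the quaternary carbon to the amide nitrogen. The other two ring bonds each gain a bond order: C3-C4 rises to a double bond and N6-C5 rises to a double bond. The alkene `[CH2:3]=[C:4](C)c1ccccc1OC` has a terminal methylene at C3, and C4, which bears the methyl and ortho-methoxyphenyl groups, is no longer a stereocentre. The isocyanate `C[N:6]=[C:5]=O` has C5 doubly bonded to both N6 and oxygen, with the methyl group on N6.

Both barriers start from the reactant at its lowest located minimum; B3LYP-D3(BJ)/def2-SVP is the level of geometries, harmonic frequencies and energies alike; the gas is ideal, 1 atm, 298.15 K; in this class one molecule passes through the saddle point. A Gibbs free energy of activation adds to the electronic barrier the changes in zero-point energy, thermal enthalpy and, times minus the temperature, entropy. -3.8 kcal/mol: that is the correction of this step, whose barrier is 45.7 kcal/mol in electronic energy and 41.9 kcal/mol in free energy. A lone molecule gives up neither its translation nor much of its rotation on the way up, so the entropy term stays small: -1.5 kcal/mol. In the 46 steps counted for this class the median correction is -3.9 kcal/mol, four in five from -4.8 kcal/mol to -2.3 kcal/mol; this step's correction lies inside that range. The electronic barrier of a further step, lowered by 3.9 kcal/mol, estimates the barrier in free energy; the margin, 1.6 kcal/mol, was enough for at least four in five counted steps. Tried on this step: 45.7 kcal/mol with 3.9 kcal/mol taken off comes to 41.8 kcal/mol; the calculation gives 41.9 kcal/mol: 0.1 kcal/mol off, inside the margin.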